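Both reactions start from the same aryl azide, `Fc1ccc([N:6]=[N+:5]=[N-:3])cc1`, in which N6 carries the fluorophenyl ring, N5 stands in the middle and N3 is the terminal nitrogen. The alkyne partner is what changes. In the acetoxymethyl member it is `CC(=O)OCC[C:9]#[CH:8]`: C8 is the terminal carbon with its hydrogen, and C9 carries a chain of two methylene groups that ends in the oxygen of the ester group. In the 3-pyridyl member it is `c1cncc(C[C:9]#[CH:8])c1`: C8 is again the terminal carbon, and C9 carries one methylene group, on which the 3-pyridyl group sits.

What has to happen to these molecules? The reaction as drawn for the acetoxymethyl member is `Fc1ccc([N:6]=[N+:5]=[N-:3])cc1.CC(=O)OCC[C:9]#[CH:8]>>CC(=O)OCC[c:9]1[n:6](-c2ccc(F)cc2)[n:5][n:3][cH:8]1`. Two bonds form, N6-C9 and N3-C8, and a ring of five atoms closes: N6, N5, N3, C8 and C9. The 3-pyridyl member forms the same two bonds. The varied group stands on C9, an atom that gains a bond.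

What should that change do to the barrier? The forecaster reasoned that electron withdrawal on the alkyne should make it a better acceptor toward N3. It expected a pyridine ring one saturated carbon from the triple bond to pull harder than an ester two saturated carbons away. The forecaster pictured the flat pyridine ring folding over the fluorophenyl ring on N6 and expected the functional to count that contact as stabilization. The flexible chain of the other member should gain less from folding back. The forecaster concluded that the 3-pyridyl member would have the lower barrier, and it guessed how wide the gap would be.

Now the two barriers. Here the level is ωB97M-V/def2-TZVP//B3LYP-D3(BJ)/def2-SVP in the gas phase, energies are told in electronic energy and a barrier is measured from the separated molecules, save where something else is named. The blind forecast that the 3-pyridyl member would have the lower barrier holds: the barrier in electronic energy above the separated molecules at ωB97M-V/def2-TZVP//B3LYP-D3(BJ)/def2-SVP in the gas phase for the acetoxymethyl member, 19.4 kcal/mol, is higher than that for the 3-pyridyl member, 17.5 kcal/mol. In the calculation, the barrier in electronic energy above the separated molecules at ωB97M-V/def2-TZVP//B3LYP-D3(BJ)/def2-SVP in the gas phase of the 3-pyridyl member lies 1.9 kcal/mol below that of the acetoxymethyl member. As for the gap, the blind forecast of 1.2 kcal/mol for the gap by which the 3-pyridyl member would lie below the other, both barriers taken in electronic energy above the separated molecules at ωB97M-V/def2-TZVP//B3LYP-D3(BJ)/def2-SVP in the gas phase, came out 0.7 kcal/mol too small, which counts as a hit.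

What do the two transition states look like? By bond order is meant the Wiberg bond order in the IAO basis, at B3LYP-D3(BJ)/def2-SVP. The varied group stands on C9. The bond to ask about next is N6-C9, then N3-C8. In the optimised structures, N6-C9 at the transition state of the acetoxymethyl member, 2.25 Å, is longer than N3-C8, 2.09 Å, and N6-C9 at the transition state of the 3-pyridyl member, 2.24 Å, is longer than N3-C8, 2.11 Å. Set side by side, the two members are about the same in the N6-C9 distance, the N3-C8 distance, the mean share of their change in bond order that the two forming bonds have made and the synchronicity, all at the transition state. Taken bond by bond, at the transition state of the 3-pyridyl member, N3-C8 and N6-C9 are about equally far along.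

Where along the path does this point stand? The transition state is early in both members.

Where does the step end, once the ring is closed? The reaction energy in electronic energy between the separate, relaxed molecules of the two sides at ωB97M-V/def2-TZVP//B3LYP-D3(BJ)/def2-SVP in the gas phase for the acetoxymethyl member, -73.1 kcal/mol, and that for the 3-pyridyl member, -73.4 kcal/mol, are about the same.

How do the two barriers look at the level of the geometries? There the calculation finds that the barrier in electronic energy above the separated molecules at B3LYP-D3(BJ)/def2-SVP in the gas phase for the 3-pyridyl member, 10.9 kcal/mol, is lower than that for the acetoxymethyl member, 12.5 kcal/mol.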